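`CC(C)(C)[C:8]1=[CH:2][O:3][C:5]1(C)C>>CC(C)(C)[C:8]([CH:2]=[O:3])=[C:5](C)C`

`CCC(=O)[C:8]1=[CH:2][O:3][C:5]1(C)C>>CCC(=O)[C:8]([CH:2]=[O:3])=[C:5](C)C`

As drawn, from left to right, either reaction is a four-electron ring opening of a 2H-oxete.

The single change between the two structures is the group on C8: the tert-butyl member carries a tert-butyl group there, the propanoyl member a propanoyl group. In the tert-butyl member, a carbon bearing three methyl groups is bonded to C8; in the propanoyl member, it is a carbonyl carbon bearing an ethyl chain. The rest of each molecule is the same four-membered ring of C8, C2, O3 and C5. C8 and C2 share the ring's double bond, C2 carries one hydrogen, O3 bridges C2 and C5, and C5 carries two methyl groups. In both reactions one bond breaks, O3-C5, and the ring opens to a chain. C2-C8 drops to a single bond, O3-C2 rises to a double bond, and C8-C5 rises to a double bond. The changed group sits on C8, an atom next to C5, the carbon at one end of the bond that breaks. Each product is an open-chain aldehyde with C2 as the aldehyde carbon. The propanoyl member's product also holds a ketone, its propanoyl group.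

Both members' barriers are counted from the reactant at its lowest located minimum; which barrier is the lower is said only for gaps over 1.0 kcal/mol; electronic energy and the level B3LYP-D3(BJ)/def2-SVP apply to every barrier here; each structure is the one optimised in the gas phase, with the solvent model added by a single-point calculation.

For the tert-butyl member the barrier in the gas phase is 27.5 kcal/mol, for the propanoyl member it is 19.7 kcal/mol: the propanoyl member has the lower barrier, by 7.8 kcal/mol.

The tert-butyl member comes to a barrier of 26.2 kcal/mol in a conductor-like polarizable continuum model of toluene, the propanoyl member to one of 18.7 kcal/mol; the gap is 7.5 kcal/mol, and the lower barrier is the propanoyl member's.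

From the gas phase to the conductor-like model of toluene the tert-butyl member's barrier moves by -1.3 kcal/mol and the propanoyl member's by -1.0 kcal/mol; the gap, the propanoyl member's barrier less the tert-butyl member's, goes from -7.8 kcal/mol to -7.5 kcal/mol: a move of 0.3 kcal/mol.

Taking the counted pairs of the class together, 368 pairs of 264 reactions, a single barrier moves by a median of 1.0 kcal/mol, the gap of a pair by a median of 0.2 kcal/mol, signs left aside; eight of ten gaps stay within 0.5 kcal/mol; the order that is called in the gas phase, in 296 pairs, stands in the conductor-like model of toluene in 289, is turned round in none and is too close to call in 7; the count takes in this pair too.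

Turning to a further pair of the class, what the gap is in the gas phase serves as the estimate in the conductor-like model of toluene, and eight of ten stay within 0.5 kcal/mol of that; a barrier by itself moves by 1.0 kcal/mol in the median, at least twice as far as a gap (0.2 kcal/mol); how true the continuum model is lies outside these numbers.

The gap of this pair moves by 0.3 kcal/mol, which lies within the 0.5 kcal/mol that covers eight cases of ten; the order of the two holds, with the propanoyl member the lower in the gas phase as in the conductor-like model of toluene.

How often such an estimate holds was counted on some computed cases of the class; for further cases it may hold less often.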